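In `N[C:6](=O)[O:2][CH:4]=O>>N[CH:6]=O.O=[C:4]=[O:2]`, the bond C6-H4 has to be made, while C4-H4 and C6-O2 have to be broken. The class of this step gathers steps that start from one molecule, drawn from two public data sets and recomputed alike, in each of which, as here, a carbon-hydrogen bond forms, a carbon-hydrogen bond breaks, a carbon-oxygen bond breaks and a carbon-oxygen single bond becomes a double bond. In the steps of one class the same bonds change and the same ones share an atom; the members have at most 9 non-hydrogen atoms. The reactant is an open-chain, uncharged molecule, the mixed anhydride of carbamic acid and formic acid, and no partner takes part in the step. O2 is the bridging oxygen, joined by single bonds to two carbonyl carbons. C6 is the carbamoyl carbon: it carries an amino group, a doubly bonded oxygen and O2. C4 is the formyl carbon: it carries H4, a doubly bonded oxygen and O2. H4 is the one hydrogen on carbon in the molecule, and it passes from C4 to C6, the two carbons that O2 bridges. At the saddle point the reacting atoms C6, H4, C4 and O2 form a ring of four atoms. C6-O2 breaks, and C4-O2 rises to a double bond. Two molecules leave the step: formamide, in which C6 bears the former H4 where O2 stood, and carbon dioxide, in which C4 bears two doubly bonded oxygens and no hydrogen. The geometries come from B3LYP-D3(BJ)/def2-SVP; the barriers, electronic energies in the gas phase, count from the minimum at the reactant end of the path. This step's barrier reads 69.6 kcal/mol at M06-2X/def2-TZVP and 66.2 kcal/mol at ωB97M-V/def2-TZVP, a move by -3.4 kcal/mol. Among the 64 steps of its class computed alike the median move is -2.3 kcal/mol; between -2.9 kcal/mol and -1.5 kcal/mol lie eight of ten: this step lies under the lower end of that span. For a next step computed alike expect the barrier at ωB97M-V/def2-TZVP within 0.8 kcal/mol of its barrier at M06-2X/def2-TZVP plus the class's median: the sum lay that near in eight of ten or more of the steps counted. Taken as it is, this step's barrier at M06-2X/def2-TZVP misses the one at ωB97M-V/def2-TZVP by 3.4 kcal/mol; with the median added the sum reads 67.3 kcal/mol and misses by 1.1 kcal/mol: outside the allowance. This step is itself among the 64 steps counted.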